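Bonds to make in `C[N:2]=[N+:3]=[N-:5].CC(=O)OCC[C:1]#[CH:8]>>CC(=O)OCC[c:1]1[n:2](C)[n:3][n:5][cH:8]1`: N2-C1 and N5-C8. Bonds to break: none as drawn. As drawn, from left to right, this step is a 1,3-dipolar cycloaddition of an azide to an alkyne.

Reading the partners off the drawing, to keep the labels straight. The azide is a chain of three nitrogens, N2, N3 and N5. A methyl group stands on N2, N3 carries the formal positive charge and N5 carries the formal negative charge. In the alkyne, C1 and C8 share the triple bond. C8 is the terminal carbon and holds the hydrogen. C1 is the inner carbon and holds a chain of two methylene units that leads to the oxygen of the ester group.

The drawn product holds a five-membered ring of three nitrogens and two carbons. Going round it: C1, N2, N3, N5, C8, and back to C1. N2 binds C1, so the nitrogen with the methyl group meets the carbon with the chain, and those two groups end up on neighbouring ring atoms. N5 binds C8, so the bare end of the azide meets the terminal carbon, and C8 keeps its hydrogen. The links N2-N3, N3-N5 and C1-C8 stand in the ring as drawn, so those atoms stay joined. The ester group and the two methylene units come through the drawing unchanged.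

Now the path, from the reactant end on, with the conventions for these notes. The setting, unless another is named: electronic energy, B3LYP-D3(BJ)/def2-SVP, the gas phase, with a barrier measured from the complex of the two partners. Also, bond orders are Wiberg bond orders in the IAO basis. The path runs in one stage.

Where does the transition state lie? 30% of the stretch of the path in which the bonds change lies before the transition state.

At that spot, look at the pairs N2 and C1, then N5 and C8. Once 30% of the stretch of the path in which the bonds change lies behind, the electronic energy at B3LYP-D3(BJ)/def2-SVP in the gas phase has come to 19.1 kcal/mol above the complex of the two partners; N2-C1 measures 2.23 Å (bond order 0.26), N5-C8 measures 2.13 Å (0.33).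

How high is the climb? The calculation finds a barrier of 19.1 kcal/mol in electronic energy above the complex of the two partners at B3LYP-D3(BJ)/def2-SVP in the gas phase. Beside it stands a barrier of 23.2 kcal/mol in electronic energy above the complex of the two partners at ωB97M-V/def2-TZVP//B3LYP-D3(BJ)/def2-SVP in the gas phase.

How much of the change in bond order has happened at the transition state? The two forming bonds have made 22% of their change in bond order at the transition state, on average: by that measure (under 40% early, over 60% late) it is early; where it lies on the way, in per cent of the stretch, is another measure.

Next stop on the path, same two contacts by label: N2-C1 and N5-C8. Once 97% of the stretch of the path in which the bonds change lies behind, the electronic energy at B3LYP-D3(BJ)/def2-SVP in the gas phase has come to 56.8 kcal/mol below the complex of the two partners; N2-C1 measures 1.48 Å (bond order 1.15), N5-C8 measures 1.40 Å (1.28). The point at 97% of that stretch is not the path's end: its energy stands 11.7 kcal/mol above the minimum at the product end of the path. In the calculation, the step has a reaction energy that comes to -68.5 kcal/mol in electronic energy between the minima at the two ends of the path at B3LYP-D3(BJ)/def2-SVP in the gas phase.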